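In `CC(C)/[C:4](=[N:9]\C)[N:5]=[N+:3]=[N-:1]>>CC(C)[c:4]1[n:9](C)[n:1][n:3][n:5]1`, the one bond to be made is N9-N1, and no bond is broken outright. That bond joins the two ends of a chain. In the reactant as drawn, C4 carries the isopropyl group, is double-bonded to N9, which bears the methyl group, and is single-bonded to N5, the inner nitrogen of the azide group. The azide group runs on from N5 through N3 to the terminal nitrogen N1. Counting along the chain gives N9, C4, N5, N3 and N1: five atoms, so joining its ends closes a five-membered ring. The product as drawn is that ring, a tetrazole, with C4 and N9 as neighbours and the three nitrogens N5, N3 and N1 making up the rest of it.

Nothing is lost or gained in the step: reactant and product are isomers, and the isopropyl group and the methyl group stay on C4 and N9. What changes is how the atoms of the chain are connected. N1 has one neighbour in the reactant and two in the product; N9 has two and then three, counting its methyl group. C4 and N5 keep their neighbours. As drawn, N3 carries a formal positive charge and N1 a formal negative one, and the product carries no formal charges. Written with localised bonds, the ring has a double bond at C4-N5 and single bonds at N9-C4 and N5-N3, so C4-N5 rises to a double bond and N9-C4 and N5-N3 drop to single bonds in the same step. N3-N1 is drawn double in the reactant and double in that localised ring.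

How high does the saddle point between these two structures stand? No structure was relaxed in a solvent: each number there rests on single points at the gas-phase geometries and is set against the gas phase; energies are electronic, at B3LYP-D3(BJ)/def2-SVP, the barrier counted from the minimum at the reactant end of the path; 0.5 kcal/mol or less counts as about the same. For this step the calculation finds a barrier of 13.3 kcal/mol in the gas phase. In acetonitrile the conductor-like model lowers the barrier by 1.0 kcal/mol and SMD lowers it by 1.5 kcal/mol. In toluene the conductor-like model lowers the barrier by 0.5 kcal/mol and SMD lowers it by 0.9 kcal/mol: the first counts as about the same as in the gas phase. Between the two solvents in the conductor-like model the barrier differs by 0.5 kcal/mol, which counts as about the same. Charges are IAO charges. The labelled atoms are C4, the carbon bearing the isopropyl group, N9, the nitrogen bearing the methyl group, and the azide nitrogens N5, N3 and N1; at them N9-N1 forms, C4-N5 rises to a double bond, N9-C4 and N5-N3 drop to single bonds, and N3-N1, though written double in both the reactant and the localised ring, also changes in its computed bond order. Signs aside, the labelled atoms bear 0.25 e less charge at the transition state than at the reactant end of the path. Of every 100 steps computed alike whose labelled atoms bear over 0.10 e less charge, signs aside, at the transition state, acetonitrile in the conductor-like model lowers the barrier in 31, leaves it about the same in 36 and raises it in 33: this step is one of the 31 with the lower barrier; in SMD acetonitrile lowers this step's barrier.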